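What happens when the nitronate carbon meets the aldehyde carbon in this step, how high is the barrier, and what does the transition state look like?

Let us start with a forecaster who worked before any number was available. It could see the structures and the bond that forms; it could see no energy, no length and no charge. Here is the reaction as it saw it: `[O-][N+:1]([O-])=[CH:4]c1cccc(Cl)c1.[CH2:6]=[O:2]>>O=[N+:1]([O-])[C@@H:4](c1cccc(Cl)c1)[CH2:6][O-:2]`.

As drawn, from left to right, this step is an addition of a nitronate to an aldehyde, the carbon-carbon step of the Henry reaction.

Partner A is `[O-][N+:1]([O-])=[CH:4]c1cccc(Cl)c1`, which bears N1 and C4, and partner B is `[CH2:6]=[O:2]`, which bears O2 and C6.

Read the drawing slowly. In partner A, C4 carries one hydrogen and the chlorine-bearing aryl ring, and it is double-bonded to N1, which bears two negatively charged oxygens. In partner B, C6 is double-bonded to O2. On the right of the arrow, C4-C6 forms. One of the bonds from N1 to oxygen rises to a double bond; C4-N1 drops to a single bond, and so does C6-O2, so the negative charge is drawn on O2.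

From these structures the forecaster reasoned that C4 would be a reluctant nucleophile, because the negative charge should sit mostly on the two oxygens. It reasoned that the ring with its chlorine would withdraw further. It thought that C4 would also lose conjugation as it pyramidalized. Partner B was expected to compensate, with no substituents to shield its carbonyl carbon. The forecaster judged that the addition would be facile yet still have a barrier, because the complex would be stabilized by electrostatics and the charge would have to move from a delocalized site to a localized oxygen. It guessed a figure for the barrier above the complex. The step was expected to release energy as the alkoxide formed. The forecaster concluded that the transition state should be early, so that the forming bond should still be long there. It guessed a distance to go with that picture.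

Now let us turn to the calculation. What follows is electronic energy at ωB97X-D/def2-TZVP on geometries from B3LYP-D3(BJ)/ma-def2-SVP (with p functions on hydrogen) in a conductor-like polarizable continuum model of dimethyl sulfoxide wherever nothing else is named, with each barrier counted from the complex of the two partners; the geometries were optimised in that medium too.

The transition state of this step carries a single imaginary frequency of 365i cm-1. How high does it stand? The calculation arrives at a barrier of 6.1 kcal/mol in electronic energy above the complex of the two partners at ωB97X-D/def2-TZVP//B3LYP-D3(BJ)/ma-def2-SVP (with p functions on hydrogen) in a conductor-like polarizable continuum model of dimethyl sulfoxide. The blind forecast of 9.0 kcal/mol for the barrier in electronic energy above the complex of the two partners at ωB97X-D/def2-TZVP//B3LYP-D3(BJ)/ma-def2-SVP (with p functions on hydrogen) in a conductor-like polarizable continuum model of dimethyl sulfoxide was 2.9 kcal/mol too high.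

Across the whole step there is a reaction energy of 1.7 kcal/mol in electronic energy between the minima at the two ends of the path at ωB97X-D/def2-TZVP//B3LYP-D3(BJ)/ma-def2-SVP (with p functions on hydrogen) in a conductor-like polarizable continuum model of dimethyl sulfoxide.

Next comes the price of bringing each partner into its transition-state shape. The electronic distortion energy of partner A at B3LYP-D3(BJ)/ma-def2-SVP (with p functions on hydrogen) in a conductor-like polarizable continuum model of dimethyl sulfoxide, 8.7 kcal/mol, is smaller than that of partner B, 12.1 kcal/mol. Set beside that price stands an electronic interaction energy of -19.3 kcal/mol between the two distorted partners at the transition state at B3LYP-D3(BJ)/ma-def2-SVP (with p functions on hydrogen) in a conductor-like polarizable continuum model of dimethyl sulfoxide.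

What about the frontier orbitals of the separated partners? On that question, the gap from the HOMO of partner B to the LUMO of partner A at B3LYP-D3(BJ)/ma-def2-SVP (with p functions on hydrogen), 6.5 eV, is larger than the gap from the HOMO of partner A to the LUMO of partner B at B3LYP-D3(BJ)/ma-def2-SVP (with p functions on hydrogen), 3.5 eV.

By bond order is meant the Wiberg bond order in the IAO basis, by charge the IAO charge, at B3LYP-D3(BJ)/ma-def2-SVP (with p functions on hydrogen). The flow of charge can then be read directly: partner A has given up 0.47 e of charge at the transition state, and partner B has taken up 0.47 e of charge at the transition state.

Now we come to the forming bond itself. The optimised structure has a C4-C6 distance of 1.92 Å at the transition state. The forecast of 2.15 Å for C4-C6 was 0.23 Å too long. The path closes with a C4-C6 distance of 1.61 Å at the product end of the path.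

How far have C4-C6, C4-N1 and C6-O2 come at the transition state? Its structure carries a C4-C6 bond order of 0.51 at the transition state, a C4-N1 bond order of 1.09 and a C6-O2 bond order of 1.45. C4-C6 has made 58% of its change in bond order. The blind forecast that the transition state would be early does not hold: this is a central transition state.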